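`F[C:2]F.C[C:5]1=[CH:1]CCC1=O>>C[C@:5]12C(=O)CC[C@H:1]1[C:2]2(F)F`
`F[C:2]F.CO[C:5]1=[CH:1]CCC1=O>>CO[C@@:5]12C(=O)CC[C@@H:1]1[C:2]2(F)F`

Each of the two reactions drawn here, read from left to right, is an addition of a singlet carbene to an alkene (cyclopropanation).

In both reactions the carbene is difluorocarbene, whose carbon C2 bears two fluorine atoms. In both the alkene partner is a cyclopentenone: a five-membered ring that holds a ketone and one carbon-carbon double bond, with two methylene groups completing the ring. The double bond joins C1, which carries a hydrogen, to C5, which is bonded directly to the carbonyl carbon. Two bonds form in each reaction, C2-C5 and C2-C1, and C5-C1 drops to a single bond. The one change between the reactions is the group on C5: the methyl member has a methyl group there, and the methoxy member has a methoxy group, attached through its oxygen. This group stands on an atom that gains a bond, and it is one atom away from C1, the other reacting ring carbon. Each product is a bicyclic ketone, in which a three-membered ring with a difluorinated carbon shares one carbon-carbon bond with the five-membered ketone ring. C5, now a ring-fusion carbon, keeps its methyl or methoxy group.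

For either member a barrier is the height above the separated molecules; at 1.0 kcal/mol or less a gap counts as too close to call; each structure is the one optimised at B3LYP-D3(BJ)/def2-SVP, whatever the level of its energy; every barrier below is an electronic energy in the gas phase. At M06-2X/def2-TZVP one finds a barrier of 6.1 kcal/mol for the methyl member and of 5.0 kcal/mol for the methoxy member; the methoxy member's is the lower by 1.1 kcal/mol. At ωB97M-V/def2-TZVP the calculation gives 8.1 kcal/mol for the methyl member and 6.8 kcal/mol for the methoxy member; the gap is 1.3 kcal/mol, and the lower barrier is the methoxy member's. With the change of level the methyl member's barrier moves by +2.0 kcal/mol and the methoxy member's by +1.8 kcal/mol; with its sign, as the methoxy member's barrier less the methyl member's, the gap reads -1.1 kcal/mol and then -1.3 kcal/mol: a move of 0.2 kcal/mol. Over 104 counted pairs, made of 75 reactions of this class, a gap moves by 0.1 kcal/mol in the median where a barrier moves by 2.3 kcal/mol (sizes alone), and by 0.2 kcal/mol or less in eight pairs of ten; among the 74 pairs with a called gap at M06-2X/def2-TZVP the order is the same at ωB97M-V/def2-TZVP for 69, the other way round for none and too close to call for 5; this pair is one of those counted. Should a further pair of this class come up, what the gap is at M06-2X/def2-TZVP serves as the estimate at ωB97M-V/def2-TZVP, and eight of ten stay within 0.2 kcal/mol of that; the barriers themselves move at least twice as far: 2.3 kcal/mol in the median against 0.1 kcal/mol; how true either level is lies outside these numbers. This pair's own move of the gap, 0.2 kcal/mol, lies within the 0.2 kcal/mol that covers eight cases of ten; the methoxy member has the lower barrier at M06-2X/def2-TZVP and at ωB97M-V/def2-TZVP alike: the order holds.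

How often such an estimate holds was counted on some computed cases of the class; for further cases it may hold less often.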